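Looking at `CCOC(=O)/[CH:9]=[CH:1]/[CH2:2][O:3][C:8](C)=[CH2:5]>>CCOC(=O)[C@H:9]([CH2:5][C:8](C)=[O:3])[CH:1]=[CH2:2]`, the forecaster thought at once of a sigmatropic shift that should run through a cyclic arrangement of the six reacting atoms. Let us put the skeleton on the board before we follow that thought. O3 links the methylene C2 to C8, and C8 carries a methyl group and the terminal methylene C5. On the other side C2 is joined to C1, C1 to C9, and C9 bears the ester group. In the product `[CH2:2]=[CH:1][C@@H:9]([CH2:5][C:8](C)=[O:3])C(=O)OCC` the bond C5-C9 is new and O3-C2 is lost. C8-O3 rises to a double bond, and so does C2-C1. C5-C8 drops to a single bond, and C1-C9 does likewise.

Now the forecaster's argument. The forecaster reasoned that the methyl group on C8 would support positive character on the oxygen-bearing fragment as the carbon-oxygen bond stretches, but this polarity is probably mistaken: in a Claisen rearrangement like this one, that fragment is usually enolate-like and partly negative. From the same probably mistaken picture, it reasoned that the ester group on C9 would support negative charge on the allyl fragment, which is usually the partly positive one. The forecaster concluded that the two effects should push the transition state toward a dissociative character, and that the breaking bond should be stretched a good way while the forming bond should still be the longer of the two. For the barrier, the forecaster argued that the boat arrangement would eclipse the two three-atom fragments and should cost extra over a chair. It reasoned that zero-point energy would trim the value somewhat. On position, the forecaster judged that breaking would be advanced and forming only partly done, which it thought of as central.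

We turn to the optimised saddle point, a boat-shaped ring of six atoms with the ester group s-cis, and it has a single imaginary frequency of 403i cm-1. The forming contact is where we look: the geometry shows C5-C9 at 2.42 Å at the transition state. The forecast of 2.30 Å for C5-C9 was 0.12 Å too short, which counts as a hit. Across the ring we find O3-C2 at 1.95 Å. For the carbon-oxygen distance, the forecast of 2.05 Å for O3-C2 was 0.10 Å too long, which counts as a hit.

How high is this saddle point? A word on conventions: the level is ωB97M-V/def2-TZVP//B3LYP-D3(BJ)/def2-SVP in the gas phase and the energies are given in electronic energy with zero-point energy, unless something else is named; a barrier is counted from the minimum at the reactant end of the path. The climb comes out as a barrier of 33.6 kcal/mol in electronic energy with zero-point energy above the minimum at the reactant end of the path at ωB97M-V/def2-TZVP//B3LYP-D3(BJ)/def2-SVP in the gas phase. The blind forecast of 34.0 kcal/mol for the barrier in electronic energy with zero-point energy above the minimum at the reactant end of the path at ωB97M-V/def2-TZVP//B3LYP-D3(BJ)/def2-SVP in the gas phase was 0.4 kcal/mol too high, which counts as a hit.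

What remains is how far the bonds have come. Here by bond order is meant the Wiberg bond order in the IAO basis, by charge the IAO charge, at B3LYP-D3(BJ)/def2-SVP. In these terms O3-C2 stands at 57% of its change in bond order at the transition state, and C5-C9 stands at 27% of its change in bond order. We also note that on average the two forming and breaking bonds stand at 42% of their change in bond order. As to where the saddle point lies on the path, the blind forecast that the transition state would be central holds: the saddle point is central.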